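What does this sulfur ring with a bromine on it break into, and what can it tell me about a further step of its kind?

Start with the groups on the reacting atoms in `O=[S:7]1(=O)[CH2:8][CH:4]=[CH:5][C@H:9]1Br>>O=[S:7]=O.Br/[CH:9]=[CH:5]\[CH:4]=[CH2:8]`: C9 carries a bromine and one hydrogen, C8 carries two hydrogens, and both carbons are bonded to S7, which bears two oxygens.

The step drawn here, read from left to right, is a cheletropic loss of sulfur dioxide from a 3-sulfolene to a diene.

The reactant is a five-membered ring of one sulfur and four carbons, with C9 drawn as a stereocentre. Two molecules stand on the product side: sulfur dioxide, made of S7 and its two oxygens, and an open-chain bromodiene running from C8 to C9. Two bonds break, C8-S7 and C9-S7. C8-C4 rises to a double bond, and C5-C9 rises to a double bond, while C4-C5 drops to a single bond. The diene is drawn with the bromine and C4 cis across C5-C9.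

A reaction energy is the difference between the separate, relaxed molecules of the two sides; the geometries come from B3LYP-D3(BJ)/def2-SVP and stay the same at both levels; electronic energies in the gas phase are used throughout.

From B3LYP-D3(BJ)/def2-SVP to B3LYP-D3(BJ)/def2-TZVP this step's reaction energy goes from 2.9 kcal/mol to 8.3 kcal/mol, a shift of +5.4 kcal/mol.

For this class (493 counted steps), the shift has its median at +4.1 kcal/mol; +2.3 kcal/mol to +5.6 kcal/mol holds eight of ten; this step, one of those counted, lies inside that span.

For a further step in this class, add 4.1 kcal/mol to its reaction energy at B3LYP-D3(BJ)/def2-SVP to estimate the one at B3LYP-D3(BJ)/def2-TZVP, allowing 1.8 kcal/mol, as far as that span reaches from the median; such a margin covers the move from one level to the other and says nothing of the error left at the second.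

This step by the rule: 2.9 kcal/mol plus 4.1 kcal/mol comes to 7.0 kcal/mol; the calculation at B3LYP-D3(BJ)/def2-TZVP has 8.3 kcal/mol, a gap of 1.3 kcal/mol, inside the margin.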